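`COc1cccc([C:3]2=[CH:7][C:6](=O)[C@H:9]2OC)c1>>COc1cccc(/[C:3]([CH:7]=[C:6]=O)=[CH:9]/OC)c1`

`CO[C@@H:9]1[C:6](=O)[CH:7]=[C:3]1O[Si](C)(C)C>>CO/[CH:9]=[C:3](/O[Si](C)(C)C)[CH:7]=[C:6]=O`

Each of the two reactions drawn here, read from left to right, is an electrocyclic ring opening of a cyclobutenone to a vinylketene.

One change separates the two structures: the group on C3. The 3-methoxyphenyl member has a benzene ring there, with a methoxy group meta to the link to C3. The trimethylsiloxy member has an oxygen there, and that oxygen is bonded to a silicon carrying three methyl groups. The four-membered ring is otherwise the same in both reactants: C3 is double-bonded to C7, C7 is bonded to the carbonyl carbon C6, C6 is bonded to C9, and C9 closes back onto C3. C9 is a stereocentre with one hydrogen and a methoxy group.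

The bond changes are the same for both members. C6-C9 breaks and no new bond forms, so the ring opens to a chain. C7-C3 drops to a single bond. C3-C9 rises to a double bond. C6-C7 rises to a double bond as well, which leaves C6 double-bonded to both C7 and the carbonyl oxygen.

Position of the changed group: C3 is not an end of the breaking bond, but it is bonded to C9, which is. The group therefore sits next to an atom that loses a bond.

Each product is an open-chain vinylketene. The ketene unit runs through C7 and C6, C3 keeps its group, and C9 is now a vinyl carbon bearing its hydrogen and methoxy group.

The two barriers have one kind of zero: the reactant at its lowest located minimum; the barriers are told in electronic energy, in the gas phase; one set of geometries, from B3LYP-D3(BJ)/def2-SVP, serves both levels; which barrier is the lower is said only for gaps over 1.0 kcal/mol.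

For the 3-methoxyphenyl member the barrier at M06-2X/def2-TZVP is 36.3 kcal/mol, for the trimethylsiloxy member it is 37.5 kcal/mol; the 3-methoxyphenyl member's is the lower by 1.2 kcal/mol.

At ωB97M-V/def2-TZVP the calculation gives 37.7 kcal/mol for the 3-methoxyphenyl member and 38.7 kcal/mol for the trimethylsiloxy member; with 1.0 kcal/mol between the two, the barriers are too close to call.

Between M06-2X/def2-TZVP and ωB97M-V/def2-TZVP the two barriers move by +1.4 kcal/mol (the 3-methoxyphenyl member) and +1.2 kcal/mol (the trimethylsiloxy member); taken as the trimethylsiloxy member's barrier less the 3-methoxyphenyl member's, the gap is +1.2 kcal/mol at M06-2X/def2-TZVP and +1.0 kcal/mol at ωB97M-V/def2-TZVP, a move of 0.2 kcal/mol.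

Among 350 counted pairs that 307 reactions of the class form, 0.8 kcal/mol is the median size of a barrier's move and 0.2 kcal/mol that of a gap's; eight of ten gaps move by 0.4 kcal/mol or less; counted over the 223 pairs whose gap is called at M06-2X/def2-TZVP: the same order at ωB97M-V/def2-TZVP in 205, the other order in none, too close to call in 18; this pair is one of those counted.

Should a further pair of this class come up, the estimate of the gap at ωB97M-V/def2-TZVP is the gap at M06-2X/def2-TZVP, to within 0.4 kcal/mol in eight cases of ten; against a gap's 0.2 kcal/mol, a barrier's own median move is 0.8 kcal/mol: twice as much or more; these numbers leave aside how near either level comes to the truth.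

This pair's gap moves by 0.2 kcal/mol, within the 0.4 kcal/mol that eight of ten keep; the order of the two is called at M06-2X/def2-TZVP and too close to call at ωB97M-V/def2-TZVP.

How often such an estimate holds was counted on some computed cases of the class; for further cases it may hold less often.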